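Before any number, a synthetic chemist looks at what hangs on the reacting atoms. In the ketene `CC[C:4](C)=[C:3]=O`, C3 carries a terminal oxygen and is doubly bonded to C4, and C4 bears an ethyl group and a methyl group. In the aldehyde `CC(C)[CH:7]=[O:2]`, C7 bears an isopropyl group and one hydrogen and is doubly bonded to O2. Neither starting molecule holds a ring or a stereocentre.

With labels on the reacting atoms, the whole change is `CC[C:4](C)=[C:3]=O.CC(C)[CH:7]=[O:2]>>CC[C@:4]1(C)[C:3](=O)[O:2][C@@H:7]1C(C)C`. Two bonds form, C4-C7 and C3-O2. C4-C3 drops to a single bond, and C7-O2 drops to a single bond. The terminal oxygen stays on C3 as the carbonyl oxygen of the lactone. The product is a four-membered ring, and it holds two new stereocentres, C4 and C7.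

Here lies the fork. Both paths make the very same bonds, and they go by the names of their products. The cis lactone path ends in `CC[C@:4]1(C)[C:3](=O)[O:2][C@@H:7]1C(C)C`, and the trans lactone path ends in `CC[C@:4]1(C)[C:3](=O)[O:2][C@H:7]1C(C)C`. As drawn, the two products have the same arrangement at C4 and opposite arrangements at C7.

The forecaster reasoned that the choice would be made at the transition state by how the aldehyde sits over the ketene. It thought that the isopropyl group would keep away from the larger of the two groups on C4. The forecaster judged that the ethyl group would be that larger group, and that the isopropyl group should turn toward the methyl side. That arrangement was expected to lead to the trans lactone, with ethyl and isopropyl on opposite faces of the ring. The forecaster expected that the trans lactone path would have the lower barrier.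

Unless something else is named, an energy here is an electronic energy at ωB97M-V/def2-TZVP on geometries from B3LYP-D3(BJ)/def2-SVP in the gas phase, and a barrier is counted from the separated molecules. On the height of the two barriers, the blind forecast that the trans lactone path would have the lower barrier does not hold: the barrier in electronic energy above the separated molecules at ωB97M-V/def2-TZVP//B3LYP-D3(BJ)/def2-SVP in the gas phase on the cis lactone path, 25.1 kcal/mol, and that on the trans lactone path, 25.1 kcal/mol, are about the same. Put as a gap, the barrier in electronic energy above the separated molecules at ωB97M-V/def2-TZVP//B3LYP-D3(BJ)/def2-SVP in the gas phase of the trans lactone path and that of the cis lactone path lie 0.0 kcal/mol apart, which counts as about the same. The cis lactone path and the trans lactone path lie too close to name a winner.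

Each path ends in a lactone ring, and the overall change can be weighed next. For the two products, the reaction energy in electronic energy between the separate, relaxed molecules of the two sides at ωB97M-V/def2-TZVP//B3LYP-D3(BJ)/def2-SVP in the gas phase on the cis lactone path, -35.7 kcal/mol, and that on the trans lactone path, -36.2 kcal/mol, are about the same.

What do the two transition states look like? Bond orders are Wiberg bond orders in the IAO basis and charges are IAO charges, at B3LYP-D3(BJ)/def2-SVP. The transition state is early in both paths. The two paths are about the same in the mean share of their change in bond order that the two forming bonds have made, the charge on C4, the charge on C3 and the charge on C7, all at the transition state.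

Two readings remain to look at. The new bonds come up for inspection here, the pair that closes the ring. C3-O2 and C4-C7 are about equally far along at the transition state of the cis lactone path. Setting the two paths side by side on this question, the synchronicity at the transition state of the trans lactone path, 0.88, is smaller than that at the transition state of the cis lactone path, 0.96.

The other reading concerns the aldehyde oxygen, the atom that ends up inside the ring. The charge on O2 at the transition state of the cis lactone path, -0.46 e, is more negative than that at the transition state of the trans lactone path, -0.42 e.

The barriers can also be read at the level used for the geometries, where the barrier in electronic energy above the separated molecules at B3LYP-D3(BJ)/def2-SVP in the gas phase on the cis lactone path, 21.9 kcal/mol, and that on the trans lactone path, 21.7 kcal/mol, are about the same.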